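I start with the drawing: `CC(=O)O[C:3]1=[C:7](C(F)(F)F)[C@@H:4]2CC[C@H:5]1[C:2]2=[O:8]>>CC(=O)O[C:3]1=[CH:5]CC[CH:4]=[C:7]1C(F)(F)F.[C-:2]#[O+:8]`. C3 carries the acetoxy group through its oxygen. C7 carries the trifluoromethyl group. These two carbons share the double bond C7-C3. C7 is bonded to the bridgehead C4, and C3 is bonded to the bridgehead C5. I read a six-membered carbon ring, with two methylene groups on the path between C4 and C5. C2 is the ketone carbon, double-bonded to O8, and it bridges C4 and C5 across that ring.

Now the bonds. C4-C2 breaks. C5-C2 breaks. That frees C2 and O8 as carbon monoxide, and C2-O8 rises to a triple bond. C4-C7 rises to a double bond. C3-C5 rises to a double bond. C7-C3 drops to a single bond. The six-membered ring stays, and it now holds a diene with the acetoxy group and the trifluoromethyl group on neighbouring carbons.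

As drawn, from left to right, this step is a cheletropic loss of carbon monoxide from a cyclic ketone to a diene.

I have three questions. How high is the saddle point of this step? How far apart do the two ends of the step lie? How much do those numbers differ from level to level?

The saddle point and the minima on both sides were optimised at B3LYP-D3(BJ)/def2-SVP. Every other level here is a single point on those geometries. Here the level is B3LYP-D3(BJ)/def2-SVP in the gas phase, energies are told in electronic energy and a barrier is measured from the reactant at its lowest located minimum, save where something else is named.

I begin with the geometry's own level, and I get a barrier that comes to 34.5 kcal/mol above the reactant at its lowest located minimum, in electronic energy at B3LYP-D3(BJ)/def2-SVP in the gas phase. I keep the geometries and change the basis set, and I get a barrier that comes to 31.1 kcal/mol above the reactant at its lowest located minimum, in electronic energy at B3LYP-D3(BJ)/def2-TZVP//B3LYP-D3(BJ)/def2-SVP in the gas phase. Then I change functional and basis set at once, and I get a barrier that comes to 34.6 kcal/mol above the reactant at its lowest located minimum, in electronic energy at M06-2X/6-311+G(d,p)//B3LYP-D3(BJ)/def2-SVP in the gas phase.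

Now the two ends of the step. I begin with a reaction energy that comes to 10.7 kcal/mol between the separate, relaxed molecules of the two sides, in electronic energy at B3LYP-D3(BJ)/def2-SVP in the gas phase. With the basis set changed, I have a reaction energy that comes to 4.9 kcal/mol between the separate, relaxed molecules of the two sides, in electronic energy at B3LYP-D3(BJ)/def2-TZVP//B3LYP-D3(BJ)/def2-SVP in the gas phase. With functional and basis set changed, I have a reaction energy that comes to 5.8 kcal/mol between the separate, relaxed molecules of the two sides, in electronic energy at M06-2X/6-311+G(d,p)//B3LYP-D3(BJ)/def2-SVP in the gas phase.

Back to the saddle point, and I set each barrier against the geometry's own level. In electronic energy in the gas phase, the change from B3LYP-D3(BJ)/def2-SVP to B3LYP-D3(BJ)/def2-TZVP//B3LYP-D3(BJ)/def2-SVP lowers the barrier, counted from the reactant at its lowest located minimum, by 3.4 kcal/mol. I take the remaining level the same way: in electronic energy in the gas phase, the change from B3LYP-D3(BJ)/def2-SVP to M06-2X/6-311+G(d,p)//B3LYP-D3(BJ)/def2-SVP moves the barrier, counted from the reactant at its lowest located minimum, by 0.1 kcal/mol: the two values count as about the same.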